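`CC[S@@:9]([CH2:6][CH:2]=[CH2:5])=[O:3]>>CC[S:9][O:3][CH2:5][CH:2]=[CH2:6]`

`FC(F)(F)[S@:9]([CH2:6][CH:2]=[CH2:5])=[O:3]>>FC(F)(F)[S:9][O:3][CH2:5][CH:2]=[CH2:6]`

The two reactions drawn here belong to one class: read from left to right, each is a [2,3]-sigmatropic rearrangement of an allylic sulfoxide or selenoxide (the Mislow-Evans type).

Same in both reactions: an allyl unit on sulfur, with C6 as the methylene bonded to S9, C2 in the middle and C5 at the terminal end of the double bond, plus oxygen O3 on S9. Each starting molecule is an allylic sulfoxide. In both, C5-O3 forms and C6-S9 breaks. C5-C2 drops to a single bond, C2-C6 rises to a double bond, and S9-O3 drops to a single bond. The one change sits on S9: the ethyl member has an ethyl group there, the trifluoromethyl member a trifluoromethyl group. So the varied group is bonded directly to an atom that loses a bond, and it stays on S9 from start to end. Products: allylic sulfenate esters, with O3 now joining S9 to C5 and the double bond at the C6 end.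

The numbers compared are electronic energies at B3LYP-D3(BJ)/def2-SVP; for either member a barrier is the height above the reactant at its lowest located minimum; each structure is the one optimised in the gas phase, with the solvent model added by a single-point calculation; which barrier is the lower is said only for gaps over 1.0 kcal/mol.

The ethyl member comes to a barrier of 13.6 kcal/mol in the gas phase, the trifluoromethyl member to one of 10.9 kcal/mol; between the two lies a gap of 2.7 kcal/mol, the trifluoromethyl member being the lower.

For the ethyl member the barrier in a conductor-like polarizable continuum model of acetonitrile is 16.7 kcal/mol, for the trifluoromethyl member it is 13.7 kcal/mol; the trifluoromethyl member's is the lower by 3.0 kcal/mol.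

Between the gas phase and the conductor-like model of acetonitrile the two barriers move by +3.1 kcal/mol (the ethyl member) and +2.8 kcal/mol (the trifluoromethyl member); with its sign, as the trifluoromethyl member's barrier less the ethyl member's, the gap reads -2.7 kcal/mol and then -3.0 kcal/mol: a move of 0.3 kcal/mol.

Among 156 counted pairs that 125 reactions of the class form, 2.8 kcal/mol is the median size of a barrier's move and 0.5 kcal/mol that of a gap's; eight of ten gaps move by 1.2 kcal/mol or less; 86 of the pairs have a gap that is called in the gas phase: in the conductor-like model of acetonitrile the order is kept in 73 of these, turned round in none and too close to call in 13; this pair is among those counted.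

Should a further pair of this class come up, the gap in the gas phase stands for the gap in the conductor-like model of acetonitrile, give or take 1.2 kcal/mol in eight cases of ten; a single barrier is another matter: its median move, 2.8 kcal/mol, is at least twice the gap's, 0.5 kcal/mol; these numbers leave aside how near the continuum model comes to the truth.

Here the gap moves by 0.3 kcal/mol, which is within the allowance of 1.2 kcal/mol; the order of the two holds, with the trifluoromethyl member the lower in the gas phase as in the conductor-like model of acetonitrile.

How often such an estimate holds was counted on some computed cases of the class; for further cases it may hold less often.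

With the geometries unchanged, a better level, ωB97M-V/def2-TZVP, gives gas-phase barriers of 26.6 kcal/mol for the ethyl member and 22.4 kcal/mol for the trifluoromethyl member.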